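Start with the groups at the reacting atoms, which can be read straight off the drawing: `[N-:5]=[N+:4]=[O:1].O=C(OCc1ccccc1)[CH:7]=[CH2:9]>>O=C(OCc1ccccc1)[C@@H:7]1[O:1][N:4]=[N:5][CH2:9]1`. As drawn, from left to right, this step is a 1,3-dipolar cycloaddition of nitrous oxide to an alkene. The alkene is benzyl acrylate. C7 carries one hydrogen and the carbonyl carbon of the benzyl ester group. C9, at the other end of the double bond, is a bare methylene end with two hydrogens and no other group. Nitrous oxide is a chain of three atoms, O1, N4 and N5, with nothing else attached. N4 in the middle bears a formal positive charge, N5 at one end bears a formal negative charge, and O1 at the other end bears none. A double bond is drawn from N4 to each end.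

Now the bonds. Two bonds form, and no bond breaks. O1-C7 is a new bond, so the oxygen end of the chain goes to the carbon that holds the ester group. N5-C9 is a new bond, so the nitrogen end goes to the methylene end. In the same step C7-C9 drops to a single bond, and O1-N4 drops to a single bond. N5-N4 is drawn as a double bond on both sides of the arrow. None of the atoms of the ester group is among those whose bonds change.

What is new in the product is a five-membered ring of one oxygen, two nitrogens and two carbons, with the ester group outside it. C7 now bears O1 beside its hydrogen and the ester group, and it is drawn as a single stereocentre. C9 now bears N5, and the formal charges are gone.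

Geometries from B3LYP-D3(BJ)/def2-SVP; on them electronic energies in the gas phase, barriers from the separated molecules. From B3LYP/def2-SVP to B3LYP-D3(BJ)/def2-SVP this step's barrier goes from 27.4 kcal/mol to 23.1 kcal/mol: by -4.3 kcal/mol. For that change the class's median is -5.7 kcal/mol over 75 steps computed alike; eight of ten lie between -6.5 kcal/mol and -4.7 kcal/mol; this step lies over the upper end of that span. What to allow for on a next step of this class computed alike: 1.0 kcal/mol around the barrier at B3LYP/def2-SVP with the class's median added, as in eight of ten or more of these steps. For this step the sum did not come within the allowance: 21.7 kcal/mol, 1.4 kcal/mol from its barrier at B3LYP-D3(BJ)/def2-SVP; with nothing added the two barriers lie 4.3 kcal/mol apart; this step is one of the 75 steps counted.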